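Looking at `N#CC[N:4]=[N+:2]=[N-:5].C[C:9]#[C:8]c1ccccc1Cl>>C[c:9]1[n:4](CC#N)[n:2][n:5][c:8]1-c1ccccc1Cl`, the forecaster judged that the orbital match between the two molecules would be mediocre. The step drawn here, read from left to right, is a 1,3-dipolar cycloaddition of an azide to an alkyne. Partner A is `N#CC[N:4]=[N+:2]=[N-:5]`, which bears N2, N4 and N5, and partner B is `C[C:9]#[C:8]c1ccccc1Cl`, which bears C8 and C9. What can be read off the drawing needs no calculation. N4 is the nitrogen that carries the cyanomethyl group, and N5 is the terminal nitrogen of the azide. C9 carries the methyl group, and C8 carries the ortho-chlorophenyl ring. N4-C9 forms and N5-C8 forms, and the product holds the three nitrogens and the two former alkyne carbons in one ring.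

What did that first judgement rest on? The forecaster reasoned that the cyanomethyl group would pull electron density from the azide by induction. It thought that this pull should stay mild because the group would stand out of conjugation with the azide. The forecaster assumed that the groups on the triple bond would be neutral or weakly donating. It reasoned that the mediocre match should fix the height of the barrier.

What about the geometry of the saddle point? The forecaster expected the two forming bonds to differ in length. It reasoned that the aryl group and its ortho chlorine would stand in the way at C8. It expected the methyl end at C9 to be easier to reach, and it expected N5-C8 to stay the longer bond. And where on the path should the transition state stand? The forecaster judged that it should lie near the middle.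

Each of these claims needs a number before anyone may lean on it, and the energy comes first. The setting, unless another is named: electronic energy, ωB97M-V/def2-TZVP//B3LYP-D3(BJ)/def2-SVP, the gas phase, with a barrier measured from the separated molecules. How high is the climb? The calculation gives a barrier of 20.0 kcal/mol at ωB97M-V/def2-TZVP//B3LYP-D3(BJ)/def2-SVP in the gas phase, in electronic energy, above the separated molecules. The blind forecast of 26.5 kcal/mol for the barrier in electronic energy above the separated molecules at ωB97M-V/def2-TZVP//B3LYP-D3(BJ)/def2-SVP in the gas phase proved 6.5 kcal/mol too high. What lies at the end of the path? The whole step comes with a -73.3 kcal/mol reaction energy at ωB97M-V/def2-TZVP//B3LYP-D3(BJ)/def2-SVP in the gas phase, in electronic energy, between the separate, relaxed molecules of the two sides.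

Which orbitals of the two partners face each other across the smallest gap? Partner B has the HOMO of partner B at -6.3 eV at B3LYP-D3(BJ)/def2-SVP, and partner A has the LUMO of partner A at -1.6 eV at B3LYP-D3(BJ)/def2-SVP. The gap from the HOMO of partner A to the LUMO of partner B at B3LYP-D3(BJ)/def2-SVP, 6.8 eV, is larger than the gap from the HOMO of partner B to the LUMO of partner A at B3LYP-D3(BJ)/def2-SVP, 4.7 eV.

Now the distances, which have to be checked one at a time. The optimised structure has N4-C9 at 2.17 Å at the transition state. The forecast of 2.22 Å for N4-C9 proved 0.05 Å too long, which counts as a hit. The structure also has N5-C8 at 2.23 Å. The forecast of 2.32 Å for N5-C8 proved 0.09 Å too long, which counts as a hit. How much distance is still to be closed at that point? The path ends with N4-C9 at 1.37 Å at the product end of the path and N5-C8 at 1.37 Å.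

A distance alone does not say how much bonding is present, so the bond orders have to be asked for as well. The charges are IAO charges and the bond orders are of Wiberg's kind, in the IAO basis, at B3LYP-D3(BJ)/def2-SVP. The new links carry a bond order of 0.28 for N4-C9 at the transition state and a bond order of 0.27 for N5-C8. The old multiple bonds stand at a bond order of 2.17 for N2-N5 and a bond order of 2.42 for C9-C8.

Has charge moved on the way to the saddle point? On the azide side the path starts with N4 with a charge of -0.29 e at the reactant end of the path, and the saddle point has N4 with a charge of -0.22 e at the transition state. On the alkyne side the path starts with C9 with a charge of -0.02 e at the reactant end of the path, and the saddle point has C9 with a charge of 0.01 e at the transition state.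

Does anything stand between the two ends of the path? Along the path the bonds change in one stage, and along the path N4-C9 and N5-C8 change together. How far has the change gone at the saddle point? N4-C9 stands at 23% of its change in bond order at the transition state, and N5-C8 stands at 21% of its change in bond order. The two forming bonds have made 22% of their change in bond order on average. The blind forecast that the transition state would be central does not hold: the transition state is early.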